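I start with what the forecaster had. It had the structures, the bonds that change, the level, the medium and the question. It had no number from the calculation.

Here is the reaction as drawn: `C1C(O[C:7]([c:2]2ccccc2)C)(C(O)=O)CCCC1.[CH:8](=[CH2:6])C#N>>C1C(O[C@@:7](C)([CH2:6][CH:8]C#N)[c:2]2ccccc2)(C(O)=O)CCCC1`. The change drawn is an addition of a carbon radical to an alkene that bears an acceptor group.

I read the drawing. C7 carries a methyl group, an ether oxygen and the phenyl ring through C2. That oxygen links on to a cyclohexane ring that also bears the carboxylic acid. C6 is the unsubstituted end of the alkene in the acrylonitrile. C8 bears the cyano group. One bond forms, C7-C6.

Now the forecaster's reasoning. The forecaster reasoned that the radical at C7 would be strongly delocalised into the phenyl ring and helped by the oxygen lone pair. It thought this radical would be rather unreactive. It expected the new bond to cost that delocalisation, and it judged that a real barrier should appear. The forecaster argued that polarity should help. It expected an electron-rich C7 and an electron-poor alkene to lower the barrier through charge transfer. It assumed that the two partners would be bound to each other before attack. It thought that losing this binding should add to the barrier. The forecaster concluded that the barrier would be higher than for a simple alkyl radical but easily accessible. It reasoned that a stabilised radical on a heavily substituted carbon should give a slightly long forming bond at the transition state.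

I turn to the calculation. A neural network potential named OrbMol v2 supplied the energies and geometries. For all that comes next, energies are gas-phase electronic energy, counted from the two partners' complex.

I take the height of the step. The computation shows a barrier of 11.7 kcal/mol. The blind guess of 11.0 kcal/mol for the barrier proved 0.7 kcal/mol too low. Just one starting conformer and arrangement of the partners was followed.

Next comes the energy balance. The step carries a -8.8 kcal/mol reaction energy between the minima at either end.

I go through the geometry bond by bond. At the link between C7 and the ring, the computation finds C7-C2 measuring 1.42 Å at the reactant end, then a C7-C2 distance of 1.47 Å in the transition structure, then a C7-C2 distance of 1.53 Å at the product end.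

The alkene is next. As drawn, C6-C8 turns into a single bond in the product. The computed structures have C6-C8 of length 1.33 Å at the reactant end, then a C6-C8 distance of 1.38 Å at the saddle, then a C6-C8 distance of 1.49 Å at the end of the path.

Now the new bond, C7-C6. The product has a C7-C6 length of 1.55 Å in the path's last minimum. The saddle point shows C7-C6 measuring 2.15 Å at the saddle point. The guess of 2.28 Å for C7-C6 turned out 0.13 Å too long. The potential mimics ωB97M-V with def2-TZVPD.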